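The one bond to be made and the three bonds to be rewritten are named by the atom labels of the reaction `C[C:3](=[N:1]\O)/[C:9](C)=[CH:5]/N>>C[C:3]1=[C:9](C)[CH:5](N)[N:1]1O`. A class means here the same pattern of bonds that form, break or change their order, between the same elements; its members are steps of two public data sets, computed anew. The reactant is a single open-chain molecule, and its reacting atoms lie in a row: N1, C3, C9 and C5. The two ends of this row, N1 to C3 and C9 to C5, are double bonds, drawn with a defined configuration, and C3-C9 between them is drawn as a single bond. N1 carries a hydroxy group, and the unit from C3 to N1 with this group is an oxime. C3 and C9 each carry a methyl group. C5 carries one hydrogen and an amino group, and the unit from C9 to C5 with this group is an enamine. Neither end of the row bears a formal charge, and the product is a neutral isomer of the reactant, with the same five carbons, two nitrogens and one oxygen. C5-N1 forms between the two ends of the row. C3-N1 drops to a single bond, C9-C5 drops to a single bond, and C3-C9 rises to a double bond. All three of these atom pairs stay bonded, so no bond breaks in this step. No hydrogen moves, and the bonds to the methyl groups, the hydroxy oxygen and the amino nitrogen stay as drawn. At the saddle point the reacting atoms form a ring of four atoms. The product is a four-membered ring of one nitrogen and three carbons, with its one double bond in the ring. C5 is now a saturated ring carbon bearing hydrogen and the amino group, drawn with no configuration, and N1 now bears the hydroxy group and two ring bonds. Counted from the minimum at the reactant end of the path: electronic energies, gas phase, geometries from B3LYP-D3(BJ)/def2-SVP throughout. 29.9 kcal/mol at B3LYP/def2-SVP, 30.4 kcal/mol at B3LYP-D3(BJ)/def2-SVP: this step's barrier moves by +0.5 kcal/mol between the two. In its class, 261 steps computed alike, the same change comes to -0.1 kcal/mol in the median and to between -0.7 kcal/mol and +0.4 kcal/mol in eight of ten: this step lies over the upper end of that span. The class's median move, -0.1 kcal/mol, is small: what counts on a next step of this class computed alike is the allowance: the barrier at B3LYP/def2-SVP with the median added came within 0.6 kcal/mol of the barrier at B3LYP-D3(BJ)/def2-SVP in eight of ten or more of these steps. For this step too the sum came within the allowance: 29.8 kcal/mol, 0.6 kcal/mol from its barrier at B3LYP-D3(BJ)/def2-SVP; the allowance is the longer of the span's two sides, so a step beyond the span's nearer end can still lie within the allowance; without the median added the miss is 0.5 kcal/mol; this step is one of the 261 steps counted.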